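`[BH3-:7][NH3+:4].N#Cc1cccc([C:3](C(F)(F)F)=[O:6])c1`

The bonds H4-O6 and H7-C3 have to be made and the bonds H4-N4 and B7-H7 have to be broken in `[BH3-:7][NH3+:4].N#Cc1cccc([C:3](C(F)(F)F)=[O:6])c1>>[BH2:7][NH2:4].N#Cc1cccc([C@@H:3](C(F)(F)F)[OH:6])c1`. As drawn, from left to right, this step is a transfer of two hydrogens from an amine borane to a carbonyl group.

What does the amine borane bring? It is a boron atom and a nitrogen atom joined by one bond. B7 bears three hydrogens, H7 among them, and a formal negative charge. N4 bears three hydrogens, H4 among them, and a formal positive charge.

What does the other molecule offer? It is a ketone. Its carbonyl carbon C3 is double-bonded to O6 and also bears a trifluoromethyl group and a benzene ring. That ring carries a cyano group meta to C3.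

Which hydrogen goes to which atom? H4 starts on the positively charged nitrogen and ends on the oxygen. H7 starts on the negatively charged boron and ends on the carbonyl carbon.

What is new in the products? C3-O6 drops to a single bond. C3 now bears the former H7, O6, the trifluoromethyl group and the benzene ring; these are four different substituents, and C3 is drawn as a stereocentre of one configuration. O6 is now the oxygen of a hydroxyl group. B7 and N4 each bear two hydrogens, both formal charges are gone, and the two atoms remain bonded to each other.

Which parts stay as drawn? The cyano group, the trifluoromethyl group and the benzene ring stand in the alcohol just as they stand in the ketone.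

Gas phase, electronic energies, barriers from the complex of the two partners; the geometries come from B3LYP-D3(BJ)/def2-SVP. The two molecules first bind to a complex that lies 11.4 kcal/mol below them at B3LYP-D3(BJ)/def2-SVP; the saddle point lies above that complex and 5.4 kcal/mol below the separated molecules: hence the barriers here count from the complex. Keep basis-set superposition in mind: with a double-zeta basis, partners that sit close use each other's basis functions, so the complex and the saddle point both come out a few kcal/mol too low relative to the separated molecules.

The barrier of this step: 6.0 kcal/mol at B3LYP-D3(BJ)/def2-SVP; 9.4 kcal/mol at ωB97M-V/def2-TZVP; the move, +3.4 kcal/mol. In its class, 155 steps computed alike, the same change comes to +3.4 kcal/mol in the median and to between +2.4 kcal/mol and +4.3 kcal/mol in eight of ten: this step lies inside that span. For a next step of this class computed alike: add the class's median to the barrier at B3LYP-D3(BJ)/def2-SVP and allow for 1.0 kcal/mol: in eight of ten or more of these steps the sum lay that near the barrier at ωB97M-V/def2-TZVP. On this step itself 6.0 kcal/mol with the median added gives 9.4 kcal/mol, 0.0 kcal/mol from the 9.4 kcal/mol at ωB97M-V/def2-TZVP: within that allowance; without the median added the miss is 3.4 kcal/mol; this step is itself among the 155 steps counted.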